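Which bonds have to be made and broken in `[CH:9]#[N+:2][CH2-:7].CC(=O)N[C:5](C)=[CH2:1]>>CC(=O)N[C@@:5]1(C)[CH:9]=[N:2][CH2:7][CH2:1]1`?

As drawn, from left to right, this step is a 1,3-dipolar cycloaddition of a nitrile ylide to an alkene. Two bonds form, C9-C5 and C7-C1, and none breaks. C5-C1 drops to a single bond. Take the nitrile ylide `[CH:9]#[N+:2][CH2-:7]` next: three heavy atoms in a chain. Its end carbon C9 carries one hydrogen and a triple bond to N2, N2 bears the positive charge, and C7, a methylene end, bears the negative charge. The alkene `CC(=O)N[C:5](C)=[CH2:1]` has a methylene end, C1, doubly bonded to C5, and C5 carries a methyl group and an amide nitrogen, which in turn holds an acetyl group. The product `CC(=O)N[C@@:5]1(C)[CH:9]=[N:2][CH2:7][CH2:1]1` carries no formal charge, and in it C9 stands doubly bonded to N2. Its ring has five members: C5, C9, N2, C7 and C1. C5 has four different neighbours in the product, and the drawing gives that centre one definite configuration.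

One level serves throughout, B3LYP-D3(BJ)/def2-SVP, and the energies are electronic; every barrier is taken from the separated molecules; no structure was relaxed in a solvent model: each such model acts on the gas-phase geometries as they are. For this step the calculation gives a barrier of 6.9 kcal/mol in the gas phase and of 8.7 kcal/mol in a conductor-like polarizable continuum model of toluene: a change of +1.8 kcal/mol. Taking the 166 counted steps of the class together, eight of ten shifts lie from +0.5 kcal/mol to +1.5 kcal/mol, around a median of +1.0 kcal/mol; this step, itself counted, lies above that span. When a further step of the class is taken up, to get the barrier in the conductor-like model of toluene, add 1.0 kcal/mol to the one in the gas phase; the margin that goes with the estimate is 0.5 kcal/mol (so far does the span reach from its median); the margin is as wide as the shift scatters in the class and says nothing of a model's accuracy. Worked through for this step, 6.9 kcal/mol plus 1.0 kcal/mol equals 7.9 kcal/mol, and the calculation in the conductor-like model of toluene has 8.7 kcal/mol, a distance of 0.8 kcal/mol, outside the margin; with nothing added the gap would be 1.8 kcal/mol.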